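The question is which bonds change in the step that starts from `[CH2:2]=[C:6](F)[CH:8]=[O:5]` and `[CH:3]1=[CH:7]CC1`, and what barrier the calculation gives for that step. In the first molecule, an unsaturated aldehyde, a fluorine sits on C6. The same carbon bears the terminal methylene carbon C2 through a double bond and the aldehyde carbon C8 through a single bond. C8 carries one hydrogen and a double bond to O5. In the second molecule, cyclobutene, a double bond joins C3 and C7, and each of these two carbons bears one hydrogen and one methylene group of the four-membered ring. The step is drawn as `F[C:6](=[CH2:2])[CH:8]=[O:5].C1C[CH:3]=[CH:7]1>>F[C:6]1=[CH:8][O:5][C@@H:3]2CC[C@@H:7]2[CH2:2]1`. As drawn, from left to right, this step is a hetero-Diels-Alder reaction of a heterodiene with an alkene.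

Two bonds form: C2-C7 joins the methylene end of the heterodiene to one alkene carbon, and O5-C3 joins the oxygen to the other alkene carbon. C7-C3 drops to a single bond. Within the heterodiene, C2-C6 and C8-O5 each drop to a single bond, and C6-C8 rises to a double bond. The transition state is exo, and at the saddle point the reacting atoms C2, C6, C8, O5, C3 and C7 form a ring of six atoms. New in the product is a six-membered ring that holds one oxygen and shares C7-C3 with the four-membered ring. In that new ring, C6 bears the fluorine, C8 keeps its hydrogen, O5 links C8 and C3, and C2 is a methylene group.

Gas phase, electronic energies, barriers from the separated molecules; the geometries come from B3LYP-D3(BJ)/def2-SVP. This step's barrier reads 15.3 kcal/mol at B3LYP-D3(BJ)/def2-SVP and 22.4 kcal/mol at ωB97M-V/def2-TZVP, a move by +7.1 kcal/mol. Its class, 153 steps computed alike, has a median of +7.1 kcal/mol for that change, with eight of ten from +6.2 kcal/mol to +8.0 kcal/mol: this step lies inside that span. For a next step of this class computed alike: add the class's median to the barrier at B3LYP-D3(BJ)/def2-SVP and allow for 0.9 kcal/mol: so near the sum came to the barrier at ωB97M-V/def2-TZVP in eight of ten or more of these steps. On this step itself 15.3 kcal/mol with the median added gives 22.4 kcal/mol, 0.0 kcal/mol from the 22.4 kcal/mol at ωB97M-V/def2-TZVP: within that allowance.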